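`CO[C:2]1=[C:7](OC)[C@@H:3](OC(C)=O)[C:5]1=O`

Look at C5-C3, C5-C2, C7-C3 and C2-C7: these are the bonds that have to change in `CO[C:2]1=[C:7](OC)[C@@H:3](OC(C)=O)[C:5]1=O>>CO[C:2](/[C:7](OC)=[CH:3]/OC(C)=O)=[C:5]=O`. As drawn, from left to right, this step is an electrocyclic ring opening of a cyclobutenone to a vinylketene.

What do you have at the start? You have a ring of four carbons: C2, C7, C3 and C5, in that order around the ring. C5 is the ring's carbonyl carbon, bonded to C2 on one side and to C3 on the other. C2 and C7 share the ring's double bond, and each of them bears a methoxy group. C3 is the one saturated carbon of the ring. It bears a hydrogen and an acetoxy group, and you can see that it is drawn as a stereocentre.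

So which bond goes? C5-C3 breaks, and with that the ring is open. It is the one bond on the list that is lost outright. The other three stay in place and change their order. C5-C2 rises to a double bond. C7-C3 rises to a double bond. C2-C7 drops to a single bond.

What is new in the product? It is an open chain, and its end is a ketene: C5 now has double bonds to its oxygen and to C2, and C2 still bears its methoxy group. C3 now bears its hydrogen and its acetoxy group on a double bond to C7, and it is a stereocentre no longer. Do any atoms enter or leave? None do: the two structures are isomers.

Both barriers are electronic energies in the gas phase, counted from the minimum at the reactant end of the path, on geometries from B3LYP-D3(BJ)/def2-SVP. The barrier of this step: 27.6 kcal/mol at M06-2X/def2-TZVP; 28.5 kcal/mol at ωB97M-V/def2-TZVP; the move, +0.9 kcal/mol. Of its class 91 steps are computed alike: for them that move has a median of +0.9 kcal/mol, and eight of ten lie between +0.6 kcal/mol and +1.5 kcal/mol: this step lies inside that span. Add the class's median to a barrier at M06-2X/def2-TZVP: in eight of ten or more of these steps the sum lay within 0.6 kcal/mol of the barrier at ωB97M-V/def2-TZVP; on a next step of the class allow for as much. On this step itself 27.6 kcal/mol with the median added gives 28.5 kcal/mol, 0.0 kcal/mol from the 28.5 kcal/mol at ωB97M-V/def2-TZVP: within that allowance.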